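`N#C[C:8]([CH:7]=[CH2:5])=[CH2:3].CO/[CH:9]=[CH:1]/C#N>>CO[C@@H:9]1[CH2:5][CH:7]=[C:8](C#N)[CH2:3][C@H:1]1C#N`

`C[C:8]([CH:7]=[CH2:5])=[CH2:3].CO/[CH:9]=[CH:1]/C#N>>CO[C@H:9]1[CH2:5][CH:7]=[C:8](C)[CH2:3][C@@H:1]1C#N`

Each of the two reactions drawn here, read from left to right, is a Diels-Alder reaction.

One group separates the two drawings: C8 of the diene carries a cyano group in the cyano member and a methyl group in the methyl member. The rest of the diene is common to both, a four-carbon chain running C3, C8, C7, C5, with double bonds between C3 and C8 and between C7 and C5. The other partner is the same alkene in both members: C9 bears a methoxy group, C1 bears a cyano group, and these two groups are trans across the double bond. Note to self: the cyano group on C1 is a fixed one, and the varied position is C8 alone. Two bonds form, C5-C9 and C3-C1. C9-C1 drops to a single bond, and so do C5-C7 and C8-C3, while C7-C8 rises to a double bond. No atom pair loses its connection outright. C8 takes part in neither new bond; it is directly bonded to C3, an atom that gains one. Each product is a cyclohexene, its six-membered ring reading C9, C5, C7, C8, C3, C1, with C9 and C1 as stereocentres.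

A gap is called only where it is larger than 1.0 kcal/mol; either member's barrier starts from the separated molecules; no structure is optimised anew for the other kind of energy: geometries and harmonic frequencies are those of B3LYP-D3(BJ)/def2-SVP; the numbers compared are barriers at B3LYP-D3(BJ)/def2-SVP in the gas phase; a free energy here means 298.15 K and an ideal gas at 1 atm for every molecule; two freely moving molecules have become one body at the saddle point, which trades translation and rotation for vibration, and the free energy counts this trade where the electronic energy does not.

The cyano member's barrier stands at 17.8 kcal/mol and the methyl member's at 20.9 kcal/mol in electronic energy; the gap is 3.1 kcal/mol, and the lower barrier is the cyano member's.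

In free energy the barrier is 32.3 kcal/mol for the cyano member and 34.5 kcal/mol for the methyl member, a gap of 2.2 kcal/mol with the cyano member as the lower.

The cyano member's barrier moves by +14.5 kcal/mol from electronic energy to free energy, the methyl member's by +13.6 kcal/mol; the methyl member's barrier less the cyano member's makes a gap of +3.1 kcal/mol before the change and of +2.2 kcal/mol after, a move of 0.9 kcal/mol.

For the 3,505 pairs counted in this class, which 3,749 reactions make up, a gap moves by 0.3 kcal/mol in the median where a barrier moves by 15.0 kcal/mol (sizes alone), and by 0.7 kcal/mol or less in eight pairs of ten; where the gap is called in electronic energy, in 2,051 pairs, the order holds in free energy in 1,832, turns in 1 and is too close to call in 218; this pair is among those counted.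

If a further pair of this class is in question, what the gap is in electronic energy serves as the estimate in free energy, and eight of ten stay within 0.7 kcal/mol of that; a single barrier is another matter: its median move, 15.0 kcal/mol, is at least twice the gap's, 0.3 kcal/mol; these numbers leave aside how near the harmonic treatment comes to the truth.

The gap of this pair moves by 0.9 kcal/mol, which lies beyond the 0.7 kcal/mol that covers eight cases of ten; the cyano member has the lower barrier in electronic energy and in free energy alike: the order holds.

How often such an estimate holds was counted on some computed cases of the class; for further cases it may hold less often.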